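Reading `[CH2:7]=[S+:4][O-:6].C[C:9]#[C:2]C=O>>C[C:9]1=[C:2](C=O)[O:6][S:4][CH2:7]1` at the reacting atoms: C9 carries a methyl group, C2 carries an aldehyde group, and the two are joined by a triple bond. On the other partner, C7 is a methylene end double-bonded to S4, S4 carries the formal plus charge and O6 carries the formal minus charge. The step drawn here, read from left to right, is a 1,3-dipolar cycloaddition of a sulfine (a thiocarbonyl oxide) to an alkyne. The left side has two molecules: the sulfine, a chain of three heavy atoms with C7 and O6 at its ends, and the alkyne, a chain of four carbons ending in the aldehyde group. The right side is one molecule with no formal charges, a five-membered ring built from C7, S4, O6, C2 and C9. Two bonds form: C7-C9 joins the methylene end to the methyl-bearing carbon, and O6-C2 is a new bond at the carbon bearing the aldehyde group. Nothing breaks outright. C7-S4 drops to a single bond. C9-C2, triple in the alkyne, is a double bond in the product. The two levels differ in how the energy is computed, not in the structures: the geometries are those of B3LYP-D3(BJ)/def2-SVP; the energies are electronic, in the gas phase; by reaction energy is meant the difference between the separate, relaxed molecules of the two sides. For this step the calculation gives a reaction energy of -59.6 kcal/mol at B3LYP/def2-SVP and of -65.9 kcal/mol at B3LYP-D3(BJ)/def2-SVP; the shift is -6.3 kcal/mol. For this class (679 counted steps), the shift has a median of -8.7 kcal/mol, eight of ten from -10.6 kcal/mol to -6.5 kcal/mol; this step is among those counted and lies over that span. As to a further step of the class, take 8.7 kcal/mol off the value at B3LYP/def2-SVP, and the result estimates that step's reaction energy at B3LYP-D3(BJ)/def2-SVP, usually to within 2.2 kcal/mol, as far as that span reaches from the median; that margin is on the change of level alone. Worked on this step, -59.6 kcal/mol less 8.7 kcal/mol makes -68.3 kcal/mol; at B3LYP-D3(BJ)/def2-SVP the calculation gives -65.9 kcal/mol; the difference, 2.4 kcal/mol, is outside the margin.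

How often such an estimate holds was counted on some computed cases of the class; for further cases it may hold less often.

Oxidised sulfur needs a larger basis than def2-SVP. With the geometries unchanged, a better level, ωB97M-V/def2-TZVP, gives this step a reaction energy of -52.2 kcal/mol.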